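In the reaction as drawn, `Brc1ccc([C:8]#[CH:5])cc1.C1CO[BH:9]O1>>Brc1ccc([C:8](=[CH2:5])[B:9]2OCCO2)cc1`, the alkyne carbon C8 carries a benzene ring, the alkyne carbon C5 carries one hydrogen, and B9 carries H9 and two ring oxygens. The step drawn here, read from left to right, is a hydroboration of an alkyne by a free monomeric borane, boron and hydrogen adding to one side over four centres. Two molecules stand on the left. The alkyne `[CH:5]#[C:8]c1ccc(Br)cc1` is a terminal one, with a bromine on the benzene ring para to the alkyne unit. The borane `[BH:9]1OCCO1` is a five-membered ring of B9, two oxygens and two methylene carbons; the oxygens flank boron and the two carbons are joined to each other. One molecule stands on the right, the alkene `[CH2:5]=[C:8]([B:9]1OCCO1)c1ccc(Br)cc1`. Its C8 bears both the bromophenyl ring and the boron ring, and its C5 is a methylene end that holds the former H9 beside the hydrogen it had as the alkyne terminus. Two bonds are new on the product side: C8-B9 forms at the ring-bearing carbon, and C5-H9 forms at the terminal carbon. One bond is gone: B9-H9 breaks, and H9 passes from boron to C5. C8-C5 is drawn triple on the left and double on the right. B9 has three neighbours on either side: the two ring oxygens with H9 on the left, the two ring oxygens with C8 on the right. One set of geometries, optimised at B3LYP-D3(BJ)/def2-SVP, serves both levels; by reaction energy is meant the difference between the separate, relaxed molecules of the two sides; electronic energies in the gas phase are used throughout. This step's reaction energy reads -45.6 kcal/mol at B3LYP/def2-SVP and -51.2 kcal/mol at B3LYP-D3(BJ)/def2-SVP: the reaction energy shifts by -5.6 kcal/mol. Within the class, over 155 counted steps, the shift has a median of -5.3 kcal/mol, eight of ten from -7.7 kcal/mol to -4.1 kcal/mol; this step, one of those counted, lies inside that span. On a further step of the class, its reaction energy at B3LYP/def2-SVP less 5.3 kcal/mol stands for the one at B3LYP-D3(BJ)/def2-SVP, give or take 2.4 kcal/mol (how far that span reaches from its median); such a margin covers the move from one level to the other and says nothing of the error left at the second. Worked on this step, -45.6 kcal/mol less 5.3 kcal/mol makes -50.9 kcal/mol; the value computed at B3LYP-D3(BJ)/def2-SVP is -51.2 kcal/mol; the two values lie 0.3 kcal/mol apart, inside the margin; taken over unchanged, the value at B3LYP/def2-SVP would lie 5.6 kcal/mol from the one at B3LYP-D3(BJ)/def2-SVP.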